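In `CCOC(=O)[C:9]1=[CH:4][C@@H:6]2[C:8](C(F)(F)F)=[CH:5][C@H:3]1[C:2](=O)[O:10]2>>O=[C:2]=[O:10].CCOC(=O)[c:9]1[cH:3][cH:5][c:8](C(F)(F)F)[cH:6][cH:4]1`, which bonds between the labelled atoms have to be made and broken, and what is the barrier of the step?

As drawn, from left to right, this step is a retro-Diels-Alder loss of carbon dioxide from the bicyclic adduct of a 2-pyrone and an alkyne.

Two bonds have to break, C3-C2 and C6-O10, and no two atoms that stand apart in the reactant become newly bonded; what has to be made is double-bond character between atoms already joined. The reactant `CCOC(=O)[C:9]1=[CH:4][C@H:6]2[O:10][C:2](=O)[C@@H:3]1[CH:5]=[C:8]2C(F)(F)F` is a bicycle with C3 and C6 as its bridgeheads, each bearing one hydrogen. Three bridges of two atoms join them: C9 and C4, linked by a double bond; C5 and C8, linked by a double bond; and the lactone link of C2 and O10, in which C2 carries the carbonyl oxygen. C3 is bonded to C2, C5 and C9, and C6 is bonded to O10, C4 and C8. C9 bears the ethyl ester group and C8 the trifluoromethyl group, while C4 and C5 each bear one hydrogen. O10-C2 rises to a double bond, which gives `O=[C:2]=[O:10]`, with C2 now bearing two doubly bonded oxygens. New in `CCOC(=O)[c:9]1[cH:3][cH:5][c:8](C(F)(F)F)[cH:6][cH:4]1` is the benzene ring of C3, C5, C8, C6, C4 and C9, with the ester group para to the trifluoromethyl group. C3-C5, C3-C9, C8-C6 and C6-C4 gain double-bond character, and C5-C8 and C9-C4, double as drawn in the reactant, become bonds of that benzene ring.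

Barriers from the reactant at its lowest located minimum, in electronic energy, in the gas phase, on geometries optimised at B3LYP-D3(BJ)/def2-SVP. At B3LYP-D3(BJ)/def2-SVP this step's barrier is 15.6 kcal/mol, at B3LYP-D3(BJ)/def2-TZVP 13.9 kcal/mol: a move by -1.7 kcal/mol. The class's own record, 357 steps computed alike: a median move of -1.6 kcal/mol, eight of ten from -2.0 kcal/mol to -1.3 kcal/mol: this step lies inside that span. What carries over to a next step computed alike is the barrier at B3LYP-D3(BJ)/def2-SVP plus the class's median, with an allowance of 0.4 kcal/mol, as an estimate of the barrier at B3LYP-D3(BJ)/def2-TZVP: it held in eight of ten or more of these steps. Left as it stands, this step's 15.6 kcal/mol at B3LYP-D3(BJ)/def2-SVP lies 1.7 kcal/mol from its barrier at B3LYP-D3(BJ)/def2-TZVP; adding the median gives 14.0 kcal/mol and leaves 0.1 kcal/mol: within the allowance. This step is itself among the 357 steps counted.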